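Five reacting atoms form the ring at the transition state of this step, `CC(C)/[C:3](C)=[S+:1]/[O-:4].COC(=O)[CH:6]=[CH2:9]>>COC(=O)[C@@H:6]1[O:4][S:1][C@@:3](C)(C(C)C)[CH2:9]1`: C3, S1 and O4 come from one partner, C6 and C9 from the other. That saddle point is exo, with the ester carbonyl group s-cis to the reacting C9-C6 double bond. The partner `C/[C:3](=[S+:1]\[O-:4])C(C)C` holds a chain of three atoms. Its carbon end, C3, carries a methyl group and an isopropyl group and is doubly bonded to S1; its oxygen end, O4, is singly bonded to S1. As drawn, S1 bears a formal positive charge and O4 a formal negative charge. The partner `[CH2:9]=[CH:6]C(=O)OC` is methyl acrylate. C9 is the methylene end of its carbon-carbon double bond, and C6 is the alkene carbon that bears the methyl ester group. The two ends of the chain join the two ends of the alkene, and the drawn product shows which end goes to which: C3 bonds to the methylene end C9, and O4 bonds to the ester-bearing C6. So C3-C9 forms and O4-C6 forms. Meanwhile C3-S1 drops to a single bond, and C9-C6 drops to a single bond. The product `COC(=O)[C@H:6]1[CH2:9][C@:3](C)(C(C)C)[S:1][O:4]1` is a saturated five-membered ring. Walking round it from oxygen, the sequence is O4, S1, C3, C9, C6 and back to O4. Sulfur and oxygen stay neighbours in the ring, the methylene carbon C9 now stands between C3 and C6, and the ester group stays on C6. C3 has four single bonds, to S1, C9, the methyl group and the isopropyl group. The drawn product carries no formal charges, and C3 and C6 are its two stereocentres. Each number in a solvent rests on single points at the gas-phase geometries, in electronic energy at B3LYP-D3(BJ)/def2-SVP, and is set against the gas phase; the barrier is counted from the complex of the two partners; up to 0.5 kcal/mol counts as about the same. The calculation finds a barrier of 19.3 kcal/mol in the gas phase for this step. In the conductor-like model acetonitrile lowers the barrier by 0.2 kcal/mol and toluene lowers it by 0.1 kcal/mol: both count as about the same as in the gas phase. In SMD acetonitrile lowers the barrier by 0.9 kcal/mol and toluene lowers it by 0.6 kcal/mol. The two continuum models part most for acetonitrile: SMD gives a barrier 0.7 kcal/mol lower than the conductor-like model. The charges are IAO charges. The labelled atoms are the ring atoms of the product as drawn, S1, O4, C3, C6 and C9: at them C3-C9 and O4-C6 form, and C3-S1 and C9-C6 each drop to a single bond. Signs aside, the labelled atoms bear 0.43 e less charge at the transition state than at the reactant end of the path. Take 100 steps computed alike whose labelled atoms bear over 0.10 e less charge, signs aside, at the transition state: acetonitrile in the conductor-like model lowers the barrier in 31 of them, leaves it about the same in 35 and raises it in 34; this step is among the 35 with about the same barrier; in SMD acetonitrile lowers this step's barrier. The def2-SVP basis is too small for the bonds of oxidised sulfur. This step's gas-phase barrier is better taken from ωB97M-V/def2-TZVP, which on the same geometries gives 27.5 kcal/mol.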